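What barrier does this step have in two kinds of calculation, and what allowance do I take on a next step of its kind? Start with the drawing: `C1CO[B:7]([CH2:4][CH:5]=[CH2:6])O1.FC(F)[CH:3]=[O:1]>>FC(F)[C@@H:3]([CH2:6][CH:5]=[CH2:4])[O:1][B:7]1OCCO1`. The aldehyde carbon C3 carries a hydrogen and a difluoromethyl group, and a double bond joins it to O1. B7 stands in a five-membered ring with two oxygens and two methylene carbons, and its third bond goes to C4, the methylene end of an allyl chain whose double bond lies between C5 and C6. The step drawn here, read from left to right, is an allylboration of an aldehyde. Two bonds form in this step: C6-C3 joins the terminal methylene of the chain to the aldehyde carbon, and B7-O1 joins boron to the aldehyde oxygen. C4-B7 breaks. Along the chain, C6-C5 drops to a single bond and C5-C4 rises to a double bond, and O1-C3 drops to a single bond. In the product, C3 is a stereocentre bearing hydrogen, the difluoromethyl group, O1 and the chain through C6, which now ends in the double bond at C4, and boron bears three oxygens. Gas phase, electronic energies, barriers from the separated molecules; the geometries come from B3LYP-D3(BJ)/def2-SVP. The transition state computed for this step is a boat; the chair lies lower in energy. This step's barrier is 8.8 kcal/mol at M06-2X/def2-TZVP and 10.6 kcal/mol at ωB97M-V/def2-TZVP: it moves by +1.8 kcal/mol. In its class the 56 steps computed alike have a median move of +2.1 kcal/mol; eight of ten are found in the span from +1.6 kcal/mol to +2.6 kcal/mol: this step lies inside that span. The class's median added to the barrier at M06-2X/def2-TZVP estimates the barrier at ωB97M-V/def2-TZVP for a next step computed alike, 0.5 kcal/mol being the allowance: in eight of ten cases or more a counted step stayed within the allowance. Before anything is added, this step's two barriers stand 1.8 kcal/mol apart; the sum with the median is 10.9 kcal/mol, 0.3 kcal/mol the distance left: within the allowance. This step belongs to the 56 steps counted.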